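`CCOC(=O)[C:6]#[N+:8][O-:7].C[C:3](C)=[CH2:5]`

An ethyl ester group sits on C6 of the nitrile oxide `CCOC(=O)[C:6]#[N+:8][O-:7]`: the carbonyl carbon of that group is bonded directly to C6, and a triple bond joins C6 to N8. N8 carries a formal positive charge, and O7, bonded to N8, carries a formal negative charge. The two ends of the alkene `C[C:3](C)=[CH2:5]` differ: C3 carries two methyl groups and no hydrogen, while C5 is a methylene end with two hydrogens and no carbon substituent. The reaction as drawn is `CCOC(=O)[C:6]#[N+:8][O-:7].C[C:3](C)=[CH2:5]>>CCOC(=O)[C:6]1=[N:8][O:7][C:3](C)(C)[CH2:5]1`.

C6 and O7 are the two ends of the three-atom chain of the nitrile oxide, and C3 and C5 are the two ends of the alkene double bond. Each end of the chain bonds to one end of the alkene. The ester-bearing carbon takes the methylene end, and C6-C5 forms. The oxygen takes the carbon with the two methyl groups, and O7-C3 forms. In the same step, C6-N8 drops to a double bond and C5-C3 drops to a single bond. N8-O7 is drawn as a single bond on both sides of the arrow. The drawn product `CCOC(=O)[C:6]1=[N:8][O:7][C:3](C)(C)[CH2:5]1` bears no formal charge and holds a five-membered ring, with the atoms in the sequence C6, N8, O7, C3, C5. The ester group stands outside this ring on C6, and both methyl groups stand on C3, which is bonded to O7 and C5 as well. At the transition state the reacting atoms form a ring of five atoms. The question now is how high the barrier of this step stands.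

No structure was relaxed in a solvent: each number there rests on single points at the gas-phase geometries and is set against the gas phase; energies are electronic, at B3LYP-D3(BJ)/def2-SVP, the barrier counted from the complex of the two partners; 0.5 kcal/mol or less counts as about the same. The calculation gives this cycloaddition a barrier of 12.4 kcal/mol in the gas phase. In acetonitrile the conductor-like model lowers the barrier by 0.3 kcal/mol and SMD lowers it by 0.2 kcal/mol: both count as about the same as in the gas phase. In toluene the conductor-like model lowers the barrier by 0.1 kcal/mol and SMD raises it by 0.1 kcal/mol: both count as about the same as in the gas phase. Between the two solvents in the conductor-like model the barrier differs by 0.2 kcal/mol, which counts as about the same. The charges are IAO charges. The labelled atoms are C6, N8 and O7 of the nitrile oxide and C3 and C5 of the alkene; at them C6-C5 forms, O7-C3 forms, C6-N8 drops to a double bond, C5-C3 drops to a single bond, and N8-O7 is drawn single on both sides. The labelled atoms bear 0.11 e less charge, whatever its sign, at the transition state than at the reactant end of the path. In every 100 steps computed alike whose labelled atoms bear over 0.10 e less charge, signs aside, at the transition state, acetonitrile in the conductor-like model lowers the barrier in 31, raises it in 32 and leaves it about the same in 37: this step belongs to the 37 with about the same barrier; in SMD acetonitrile leaves this step's barrier about the same.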